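The starting material `[O:7]1[CH:3]=[CH:4][CH2:2]1` is a ring of four atoms as drawn: the oxygen O7, the two alkene carbons C3 and C4, and the methylene carbon C2. O7 is bonded on one side to C3, an alkene carbon that carries one hydrogen, and on the other side to C2, which carries two hydrogens. C4, the other alkene carbon, sits between C3 and C2. There are no substituents beyond hydrogen anywhere on the ring.

The product `[O:7]=[CH:3][CH:4]=[CH2:2]` is an open chain with an aldehyde at one end and a vinyl group at the other. Reading one drawing against the other tells which bonds have to change. C2-O7 breaks, and that opens the ring. C3-O7 rises to a double bond and becomes the carbonyl group. C3-C4 drops to a single bond and becomes the link in the middle of the chain. C2-C4 rises to a double bond and becomes the terminal alkene. Nothing is added and nothing leaves; the whole reaction is `[O:7]1[CH:3]=[CH:4][CH2:2]1>>[O:7]=[CH:3][CH:4]=[CH2:2]`. At the saddle point the reacting atoms form a ring of four atoms, namely O7, C3, C4 and C2.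

For somebody who wants to handle this compound, the first questions are how high the hill is and what the ring opening gives back. An energy needs its conventions stated once: barriers are counted from the minimum at the reactant end of the path; unless something else is named they are given in electronic energy, in the gas phase, at B3LYP-D3(BJ)/def2-SVP.

On its own geometries the ring opening has a barrier in electronic energy above the minimum at the reactant end of the path at B3LYP-D3(BJ)/def2-SVP in the gas phase that comes to 26.4 kcal/mol. Across the step there is a -28.6 kcal/mol reaction energy in electronic energy between the minima at the two ends of the path at B3LYP-D3(BJ)/def2-SVP in the gas phase.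

A barrier is always a barrier at some level. How much does this one move when the same structures are handed to other levels?

The nearest relative comes next, the same recipe with the dispersion term left out. There the single points yield a barrier in electronic energy above the minimum at the reactant end of the path at B3LYP/def2-SVP//B3LYP-D3(BJ)/def2-SVP in the gas phase that comes to 26.7 kcal/mol, along with a -28.2 kcal/mol reaction energy in electronic energy between the minima at the two ends of the path at B3LYP/def2-SVP//B3LYP-D3(BJ)/def2-SVP in the gas phase. As for the correction itself, at B3LYP-D3(BJ)/def2-SVP, in electronic energy, the D3(BJ) dispersion term moves the barrier, counted from the minimum at the reactant end of the path, by 0.3 kcal/mol, which counts as about the same.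

Then come the two levels that differ from the geometry's own in both parts of their names. One of them returns a barrier in electronic energy above the minimum at the reactant end of the path at M06-2X/def2-TZVP//B3LYP-D3(BJ)/def2-SVP in the gas phase that comes to 31.9 kcal/mol. Set against the starting value, in electronic energy in the gas phase, the change from B3LYP-D3(BJ)/def2-SVP to M06-2X/def2-TZVP//B3LYP-D3(BJ)/def2-SVP raises the barrier, counted from the minimum at the reactant end of the path, by 5.5 kcal/mol. For the ring opening as a whole this level has a -24.0 kcal/mol reaction energy in electronic energy between the minima at the two ends of the path at M06-2X/def2-TZVP//B3LYP-D3(BJ)/def2-SVP in the gas phase.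

The remaining level assigns the step a barrier in electronic energy above the minimum at the reactant end of the path at ωB97M-V/def2-TZVP//B3LYP-D3(BJ)/def2-SVP in the gas phase that comes to 28.9 kcal/mol, and a -24.9 kcal/mol reaction energy in electronic energy between the minima at the two ends of the path at ωB97M-V/def2-TZVP//B3LYP-D3(BJ)/def2-SVP in the gas phase. Against the geometry's own level, in electronic energy in the gas phase, the change from B3LYP-D3(BJ)/def2-SVP to ωB97M-V/def2-TZVP//B3LYP-D3(BJ)/def2-SVP raises the barrier, counted from the minimum at the reactant end of the path, by 2.5 kcal/mol.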